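I start with the drawing. The reactant is `N#[C:7][CH2:3][CH2:9][CH:8]=O`. It is a chain of four carbons. C7 is the carbon of the cyano group and carries the nitrogen by a triple bond. C7 is bonded to the methylene C3. C3 is bonded to the methylene C9. C9 is bonded to C8, the carbon of the aldehyde group, which carries one hydrogen and the doubly bonded oxygen.

Now the products. One is `[CH2:3]=[CH2:9]`, built from the two methylene carbons alone. The other is `N#[C:7][CH:8]=O`, in which the cyano carbon is bonded directly to the aldehyde carbon.

I list what must happen. C3-C7 breaks. C9-C8 breaks. C8-C7 forms. C9-C3 rises to a double bond. So the two ends of the chain join each other and the middle is set free. The reacting atoms are C7, C3, C9 and C8, and at the transition state they form a ring of four atoms.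

My questions are these. Do the two breaking bonds go together or one after the other? Where on the path does the transition state lie? How high is the barrier? Where do the atoms stand when the bond changes are almost over?

I fix my conventions and then move. On bonding, the charges are IAO charges and the bond orders are of Wiberg's kind, in the IAO basis. On energies, what follows is electronic energy at B3LYP-D3(BJ)/def2-SVP in the gas phase wherever nothing else is named, with each barrier counted from the minimum at the reactant end of the path.

I walk from the reactant end. I watch three things in the molecule: the gap between the cyano carbon and the aldehyde carbon, and the two chain bonds that hold the methylene pair. In the calculation, 25% into the stretch of the path in which the bonds change, the electronic energy at B3LYP-D3(BJ)/def2-SVP in the gas phase stands at 57.8 kcal/mol above the minimum at the reactant end of the path; C8-C7 is 1.99 Å long (bond order 0.23), C9-C8 is 1.59 Å long (0.90), C3-C7 is 1.83 Å long (0.79).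

Next I want the top of the path. Where is it? The computed path says that the transition state comes at 51% of the stretch of the path in which the bonds change. By another yardstick, judged by how far the bond changes have come, the transition state is central.

How high is that top? The saddle point carries a barrier in electronic energy above the minimum at the reactant end of the path at B3LYP-D3(BJ)/def2-SVP in the gas phase that comes to 85.0 kcal/mol. A second level on the same geometry yields a barrier in electronic energy above the minimum at the reactant end of the path at ωB97M-V/def2-TZVP//B3LYP-D3(BJ)/def2-SVP in the gas phase that comes to 88.6 kcal/mol.

Now the question of sequence for the two breaking bonds. One bond holds the cyano group to the methylene pair, the other holds the aldehyde group to it. As for the shape of the whole event, along the path the bonds change in one stage. Within it, along the path C9-C8 lags behind C3-C7.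

I can put a place on each of these two. For the cyano side, C3-C7 is half changed at 41% of the stretch of the path in which the bonds change. For the aldehyde side, C9-C8 is half changed at 58% of that stretch.

The last thing to look at is the product end. The same three distances are worth reading once more: the new link between the two functional carbons, and the two contacts to the departing two-carbon unit. There, 99% into the stretch of the path in which the bonds change, the electronic energy at B3LYP-D3(BJ)/def2-SVP in the gas phase stands at 47.7 kcal/mol above the minimum at the reactant end of the path; C8-C7 is 1.49 Å long (bond order 0.97), C9-C8 is 2.33 Å long (0.10), C3-C7 is 2.45 Å long (0.04).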